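Bonds to make and break in `O=C(C(F)(F)F)[C:4]#[N+:3][S-:8].c1coc([C:2]#[N:9])n1>>O=C(C(F)(F)F)[c:4]1[n:3][s:8][c:2](-c2ncco2)[n:9]1`: C4-N9 and S8-C2 form, and C4-N3 and N9-C2, each triple on the left of the arrow, become ring bonds. The step drawn here, read from left to right, is a 1,3-dipolar cycloaddition of a nitrile sulfide to a nitrile.

The left-hand molecule holds a chain of three reacting atoms: C4, N3, S8. C4 is triple-bonded to N3, N3 carries the formal positive charge, and S8 at the other end of the chain carries the formal negative charge and has no further neighbour. Beyond the chain, C4 bears a carbonyl carbon, and that carbon bears a trifluoromethyl group, so the substituent on C4 is a trifluoroacetyl group. The carbonyl group is drawn the same on both sides of the arrow.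

The right-hand molecule is an oxazole, a five-membered ring of one oxygen, one nitrogen and three carbons, with a cyano group on the ring carbon between the oxygen and the nitrogen. C2 is the cyano carbon and N9 the cyano nitrogen. The oxazole ring holds no reacting atom and stays intact as drawn.

The two ends of the chain pair with the two ends of the cyano group: C4 with N9, and S8 with C2.

New in the product is a five-membered ring of C4, N3, S8, C2 and N9, a thiadiazole. C4 now bears N9 beside its trifluoroacetyl group, C2 bears S8 beside the oxazole ring, and the formal charges on N3 and S8 are gone.

Counted from the separated molecules; in this class two molecules meet at the saddle point; all at B3LYP-D3(BJ)/def2-SVP in the gas phase, the geometries and harmonic frequencies too. Vibrations keep half a quantum each even at absolute zero: the zero-point energy; its change on the way to the saddle point goes into the barrier. This reaction's barrier: 2.6 kcal/mol in electronic energy, 3.2 kcal/mol with zero-point energy; the correction is +0.6 kcal/mol. Four in five of 30 counted reactions of the class show a correction from +0.6 kcal/mol to +1.3 kcal/mol, median +0.9 kcal/mol. Adding 0.9 kcal/mol to the electronic barrier of each of these reactions gave the one with zero-point energy to within 0.4 kcal/mol in at least four cases in five: the margin to keep. For this reaction the sum is 3.5 kcal/mol, the computed barrier 3.2 kcal/mol: a gap of 0.3 kcal/mol, inside the margin.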